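Look at the step as drawn, `Fc1ccc([C@H:9]([CH2:1][CH:2]=[CH2:7])[CH:5]=[CH2:4])cc1>>Fc1ccc(/[CH:9]=[CH:5]/[CH2:4][CH2:7][CH:2]=[CH2:1])cc1`, and ask which bonds have to be made and which have to be broken. As drawn, from left to right, this step is a Cope rearrangement. C7-C4 is the new bond, and it forms between two carbons that each end an arm of the reactant as a methylene group. C1-C9 is the bond that breaks.

What do those atoms carry in the reactant? The molecule is open-chain, with a single branch point at C9. C9 is drawn as a stereocentre, and it bears one hydrogen, a para-fluorophenyl ring, an allyl arm through C1 and a vinyl arm through C5. In the allyl arm, C1 is a methylene group and C2 is joined to C7 by a double bond. In the vinyl arm, C5 is joined to C4 by a double bond.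

Now read along the carbons C7, C2, C1, C9, C5, C4: you have a chain of six atoms with a double bond at each end and the breaking bond at its centre. What becomes of the two double bonds? C7-C2 drops to a single bond, and C5-C4 drops to a single bond. C2-C1 rises to a double bond, and C9-C5 rises to a double bond. At the saddle point these six reacting atoms form a ring, a chair. The fluorophenyl ring keeps all its own bonds.

And what is new in the product? It is an unbranched chain, with C7 and C4 linked as two adjacent methylene groups. C1 now bears two hydrogens and a double bond to C2, at the end of the chain. C9 now bears the fluorophenyl ring, one hydrogen and a double bond to C5, drawn trans.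

The geometries come from B3LYP-D3(BJ)/def2-SVP; the barriers, electronic energies in the gas phase, count from the reactant at its lowest located minimum. 28.0 kcal/mol at B3LYP-D3(BJ)/def2-SVP, 28.2 kcal/mol at B3LYP-D3(BJ)/def2-TZVP: this step's barrier moves by +0.2 kcal/mol between the two. The 506 steps of its class computed alike show -0.3 kcal/mol in the median for that change, eight of ten between -1.0 kcal/mol and +0.7 kcal/mol: this step lies inside that span. Between B3LYP-D3(BJ)/def2-SVP and B3LYP-D3(BJ)/def2-TZVP the class's median move is small, -0.3 kcal/mol: on a next step of this class computed alike it is the allowance that counts: 1.0 kcal/mol around the barrier at B3LYP-D3(BJ)/def2-SVP with the median added, as in eight of ten or more of these steps. Tried on this step: 27.7 kcal/mol expected, 28.2 kcal/mol found at B3LYP-D3(BJ)/def2-TZVP: off by 0.5 kcal/mol, inside the allowance. B3LYP-D3(BJ)/def2-TZVP puts this step's barrier too low: on the same geometries ωB97M-V/def2-TZVP gives 35.6 kcal/mol.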